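`C/[N+:7]([O-:3])=[CH:2]/C#N.C[N:9]=[CH2:6]`

Right, class, eyes on the case. Look at the ring of five reacting atoms at the saddle point: C2, N7, O3, N9 and C6. Here is the step as drawn: `C/[N+:7]([O-:3])=[CH:2]/C#N.C[N:9]=[CH2:6]>>C[N:7]1[O:3][N:9](C)[CH2:6][C@H:2]1C#N`. What do you see on the left? One molecule has N7 with a methyl group and a positive formal charge, bonded to O3, which has a negative formal charge. N7 is double-bonded to C2, and C2 bears the cyano group. Its partner has a methyl group on N9 and a double bond from N9 to the methylene end, C6. What has to happen to reach the right-hand side? C2-C6 forms, and O3-N9 forms. C2-N7 drops to a single bond, and C6-N9 drops to a single bond. The product is a ring of five atoms, with a methyl group on each nitrogen and the cyano group on C2.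

As drawn, from left to right, this step is a 1,3-dipolar cycloaddition of a nitrone to an imine. This way round is one of two ways in which these two partners could add; calculation alone does not settle which way such partners take in an experiment.

Where does the geometry come from? The saddle point and the minima on both sides were optimised at B3LYP-D3(BJ)/def2-SVP, and this saddle point is the endo one. Every other level you meet today is a single point on those geometries. So three questions stand open. How high is the barrier? What is the reaction energy? And how far do these numbers differ from level to level?

Unless something else is named, an energy here is an electronic energy at B3LYP-D3(BJ)/def2-SVP in the gas phase and a barrier is counted from the separated molecules. Take the geometry's own level, where the calculation gives a 23.7 kcal/mol barrier at B3LYP-D3(BJ)/def2-SVP in the gas phase, in electronic energy, above the separated molecules. Beside it stands a reaction energy of 4.4 kcal/mol at B3LYP-D3(BJ)/def2-SVP in the gas phase, in electronic energy, between the separate, relaxed molecules of the two sides.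

Now take a different functional and a different basis set at once. What comes out? This single point yields a 28.0 kcal/mol barrier at ωB97X-D/6-311+G(d,p)//B3LYP-D3(BJ)/def2-SVP in the gas phase, in electronic energy, above the separated molecules. For the two sides of the step, you get a reaction energy of 1.2 kcal/mol at ωB97X-D/6-311+G(d,p)//B3LYP-D3(BJ)/def2-SVP in the gas phase, in electronic energy, between the separate, relaxed molecules of the two sides. And the shift? With B3LYP-D3(BJ)/def2-SVP as the reference, ωB97X-D/6-311+G(d,p)//B3LYP-D3(BJ)/def2-SVP gives a barrier, counted from the separated molecules, that is 4.3 kcal/mol higher, in electronic energy in the gas phase.

Now keep that functional and swap only the basis set. What do you find? The saddle point now comes out with a 29.5 kcal/mol barrier at ωB97X-D/def2-TZVP//B3LYP-D3(BJ)/def2-SVP in the gas phase, in electronic energy, above the separated molecules. The two sides of the step are separated by a reaction energy of 2.3 kcal/mol at ωB97X-D/def2-TZVP//B3LYP-D3(BJ)/def2-SVP in the gas phase, in electronic energy, between the separate, relaxed molecules of the two sides. And the shift this time? With B3LYP-D3(BJ)/def2-SVP as the reference, ωB97X-D/def2-TZVP//B3LYP-D3(BJ)/def2-SVP gives a barrier, counted from the separated molecules, that is 5.8 kcal/mol higher, in electronic energy in the gas phase.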